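`C=[C:9](C)/[C:2](=[C:8](/N)O)[NH2:7]`

How do I read this step from its structures, and what margin do I keep on a further step of its kind?

The drawing puts an amino group and an alkenyl carbon on C2, and an amino group and a hydroxyl group on C8: `C=[C:9](C)/[C:2](=[C:8](/N)O)[NH2:7]>>C=[C:9](C)[C:8](N)(O)[C-:2]=[NH2+:7]`. A carbon-carbon bond forms, a carbon-carbon bond breaks, a carbon-nitrogen single bond becomes a double bond and a carbon-carbon double bond becomes a single bond: this step and the other members of its class, steps that start from one molecule, taken from a public data set and computed anew, share this pattern of bonds. In the steps of one class the same bonds change and the same ones share an atom; the members have at most 10 non-hydrogen atoms.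

The reactant is a single open-chain molecule with two carbon-carbon double bonds. One of them joins C2 to C8, and neither of these two carbons carries a hydrogen. The other joins C9 to a methylene end, and C9 also carries a methyl group. The nitrogen on C2 is N7, with two hydrogens on it.

Four bonds change. C2-C9 breaks, and C8-C9 forms in the same step. C8-C2 drops to a single bond, and C2-N7 rises to a double bond. At the saddle point, three of the four labelled atoms form a ring, and the fourth lies outside it.

The product has the alkenyl group on C8, which now bears four groups: C9, C2, the amino group and the hydroxyl group. C2 has bonds to C8 and N7 alone and a formal negative charge, and N7 has a formal positive charge.

In this class one molecule passes through the saddle point; level, geometries and harmonic frequencies: B3LYP-D3(BJ)/def2-SVP; an ideal gas, 298.15 K, 1 atm; barriers count from the minimum at the reactant end of the path. From electronic to Gibbs free energy a barrier adds three changes: zero-point energy, thermal enthalpy, and entropy times minus the temperature. This step's barrier: 64.5 kcal/mol in electronic energy, 62.5 kcal/mol in free energy; the correction is -2.0 kcal/mol. Four in five of 110 counted steps of the class show a correction from -2.5 kcal/mol to -0.8 kcal/mol, median -1.6 kcal/mol; this step's correction lies inside that range. With 1.6 kcal/mol taken off, the electronic barrier met the barrier in free energy within 0.9 kcal/mol in at least four of five counted steps; the same serves for a further step of the class. On this step the rule predicts 62.9 kcal/mol, the calculation finds 62.5 kcal/mol, 0.4 kcal/mol away, inside the margin.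

How often such an estimate holds was counted on some computed cases of the class; for further cases it may hold less often.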